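The reaction as drawn is `Clc1c(N(C)C)cc(OC)c(C(=O)N[C@H]2C[N:4](C3CCCCC3)CC2)c1.C=C[CH2:5][Br:2]>>C=C[CH2:5][N@+:4]1(C2CCCCC2)CC[C@@H](NC(=O)c2cc(Cl)c(N(C)C)cc2OC)C1.[Br-:2]`. N4 is the nitrogen of a five-membered ring, and besides its two ring carbons it carries a cyclohexyl group. The ring carbon that bears the amide group is one carbon removed from N4. C5 is a methylene carbon with Br2 on one side and a vinyl group on the other.

The change drawn is a substitution of halide by a tertiary amine.

N4-C5 forms and C5-Br2 breaks. In the product, N4 carries four carbons and a formal positive charge, and bromide stands apart. How high is the saddle point between these two sides, and what does that height depend on?

One convention comes before any number: counting starts at the separated molecules, with gas-phase electronic energy, if nothing else is said. The structures and energies are those of OrbMol v2 (a neural network potential). In this convention the saddle point has a barrier that comes to 21.7 kcal/mol above the isolated molecules, in electronic energy. One starting conformer lies behind the barrier.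

What becomes of the height when the kind of energy changes? In the treatment of low modes after Grimme, the entropy of each vibration lies between that of a harmonic oscillator and that of a free rotor, the softer vibrations lying closer to the rotor, while zero-point energy and enthalpy stay harmonic. With this treatment, the barrier from the separate molecules climbs by 16.1 kcal/mol once free energy (1 atm, 298 K, Grimme's treatment of low modes) takes the place of electronic energy. The saddle point now has a barrier that comes to 37.8 kcal/mol above the isolated molecules, in free energy.

Where does the count begin? The substrate and the allyl bromide can be taken apart, or as a pair held in one minimum on the reactant side. How far do these two references differ? The electronic barrier is 6.7 kcal/mol higher from the partners' complex than from the separated molecules. For the pair, the saddle point has a barrier that comes to 28.4 kcal/mol above the complex of both partners, in electronic energy. Its free-energy counterpart is a barrier that comes to 31.5 kcal/mol above the complex of both partners, in free energy. The potential stands in for ωB97M-V/def2-TZVPD.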